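The forecaster saw the structures and the list of bonds that change. It saw no number of the calculation. The reaction as drawn is `c1ccccc1O[C@:6](OC(C)(C)C)([O-:5])[NH2+:9][C@@]1(CO)C[C@H](CC1)c1cc2c(cc1)C[C@@H](CC2)CCc1ccccn1.[nH:7]1[c:2](=[O:10])cccc1>>CC(C)(C)O[C@:6]([OH:5])(Oc1ccccc1)[NH:9][C@@]1(CO)C[C@@H](c2cc3CC[C@H](Cc3cc2)CCc2ncccc2)CC1.c1ccc[n:7][c:2]1[OH:10]`

The change drawn is a proton relay through 2-pyridone that turns a zwitterionic tetrahedral adduct into the neutral one.

On the left, C6 carries four groups: a tert-butoxy oxygen, a phenoxy oxygen, O5 with its negative charge, and N9 with its positive charge and H9. The pyridone has H7 on its ring nitrogen N7, and O10 is double-bonded to C2. Two bonds form, O5-H7 and H9-O10, and two break, N9-H9 and N7-H7. On the right, C6 carries a hydroxyl group and an uncharged N9, and the ring carries the former H9 on O10. Two questions stand open: how high is the barrier, and where does H9 stand between N9 and O10 in the transition state?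

The forecaster reasoned that in the gas phase nothing would screen the separated charges of the substrate. It argued that the adduct should therefore be a poor resting point. It reasoned that O5 would be a strong base and that N9 would be unusually acidic. The forecaster concluded that neutralising both charges should release a great deal of energy. It expected a very early saddle point, and it thought the barrier should mainly reflect a slight reorganisation of the two partners.

The forecaster expected H7 to move first because the oxygen anion would pull hardest. It reasoned that this would build up charge on O10, and that this charge would draw H9 off N9. The forecaster pictured H9 closer to N9 than to O10, with the N9-H9 bond stretched and the contact to O10 well developed. It argued that the downhill character should keep H9 short of the midpoint.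

Now the energies. Gas-phase electronic energy is meant, measured from the minimum at the start of the path; in that minimum the molecules lie together as one complex. Geometries and energies were obtained with the neural network potential OrbMol v2. The step as a whole comes with a reaction energy that comes to -0.3 kcal/mol from one end of the path to the other, with the products together as one complex. At this level, and from complex to complex, the step releases less energy than the forecaster expected. How high is the saddle point? The calculation arrives at a barrier that comes to 6.0 kcal/mol. The blind forecast of 3.0 kcal/mol for the barrier turned out 3.0 kcal/mol too low. Only one starting arrangement and conformer of the partners was followed.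

Next, the bonds around H7. GFN2-xTB gave the Wiberg bond orders. In the reactant the computation shows N7-H7 at 1.05 Å at the start of the path. The transition state shows N7-H7 of length 1.37 Å in the transition state beside O5-H7 of length 1.13 Å in the transition structure. The same structure carries a bond order of 0.34 for N7-H7 and a bond order of 0.52 for O5-H7. Around O5 and O10, the saddle point has a bond order of 1.12 for C6-O5 and a bond order of 1.36 for O10-C2. The product has an O5-H7 distance of 0.99 Å at the path's end.

Then H9. The reactant has N9-H9 at 1.04 Å at the start of the path. The optimised saddle point carries a bond order of 0.67 for N9-H9 at the saddle and N9-H9 at 1.11 Å at the saddle. The forecast of 1.18 Å for N9-H9 proved 0.07 Å too long. Beside the other bond that breaks, N7-H7 at the saddle, 1.37 Å, is longer than N9-H9, 1.11 Å.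

One question remains: the new bond at O10. In the product the computation gives H9-O10 at 1.00 Å at the end of the path. The transition state shows a bond order of 0.21 for H9-O10 in the transition structure and H9-O10 at 1.46 Å in the transition state. The forecast of 1.35 Å for H9-O10 ended up 0.11 Å too short. The potential stands in for ωB97M-V/def2-TZVPD. A fit to DFT on related steps lowered the energy of the saddle point by three tenths of a kcal/mol. Electronic energies hold no zero-point energy, and a hydrogen moves in this step.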